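In `[CH:8]#[N+:3][CH2-:1].Fc1cc(F)cc([C:7]#[N:9])c1>>Fc1cc(F)cc([C:7]2=[N:9][CH2:1][N:3]=[CH:8]2)c1`, the nitrile carbon C7 sits directly on a benzene ring that bears two fluorine atoms, and its triple bond runs to the terminal nitrogen N9. The second partner is a chain of three heavy atoms. At one end stands C8, which carries a single hydrogen and a triple bond to N3. N3 holds the formal positive charge, and the methylene carbon C1 beside it holds the formal negative charge. Hydrogen is the one substituent on C1 and on C8. The drawing names the changes plainly: C8-C7 forms, C1-N9 forms, N3-C8 drops from a triple to a double bond, and C7-N9 stands as a double bond in the product. The benzene ring and its fluorine atoms carry no drawn change. The product holds a five-membered ring.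

The step drawn here, read from left to right, is a 1,3-dipolar cycloaddition of a nitrile ylide to a nitrile.

One saddle point separates the two ends of this step. How high is it? What becomes of that height as one kind of energy gives way to the next? And from which starting point is it to be taken?

What follows is electronic energy at ωB97M-V/def2-TZVP on geometries from B3LYP-D3(BJ)/def2-SVP in the gas phase wherever nothing else is named, with each barrier counted from the separated molecules. On this footing the step has a 7.5 kcal/mol barrier in electronic energy above the separated molecules at ωB97M-V/def2-TZVP//B3LYP-D3(BJ)/def2-SVP in the gas phase. The vibrations enter next, and the calculation arrives at a 9.0 kcal/mol barrier in electronic energy with zero-point energy above the separated molecules at ωB97M-V/def2-TZVP//B3LYP-D3(BJ)/def2-SVP in the gas phase. Thermal terms then lead to an 8.4 kcal/mol barrier in enthalpy above the separated molecules at ωB97M-V/def2-TZVP//B3LYP-D3(BJ)/def2-SVP in the gas phase.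

The free energy of activation is the difference in Gibbs free energy between the saddle point and the starting state, the quantity that enters the rate constant of a step in transition-state theory. Its plain form comes to a 19.4 kcal/mol barrier in free energy (harmonic, 1 atm) above the separated molecules at ωB97M-V/def2-TZVP//B3LYP-D3(BJ)/def2-SVP in the gas phase. The treatment of low modes is the next thing to vary, and it leads to a 20.5 kcal/mol barrier in free energy (low modes after Grimme, 1 atm) above the separated molecules at ωB97M-V/def2-TZVP//B3LYP-D3(BJ)/def2-SVP in the gas phase. A change of standard state alone gives a 17.5 kcal/mol barrier in free energy (harmonic, 1 M) above the separated molecules at ωB97M-V/def2-TZVP//B3LYP-D3(BJ)/def2-SVP in the gas phase. With both changes in place, the step has an 18.6 kcal/mol barrier in free energy (low modes after Grimme, 1 M) above the separated molecules at ωB97M-V/def2-TZVP//B3LYP-D3(BJ)/def2-SVP in the gas phase.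

From where is the count taken? The two partners also form a complex, and this minimum at the reactant end of the path is a starting point of its own. It gives the step a 13.1 kcal/mol barrier in electronic energy above the complex of the two partners at ωB97M-V/def2-TZVP//B3LYP-D3(BJ)/def2-SVP in the gas phase. The same minimum, taken with the last kind of energy above, gives a 14.9 kcal/mol barrier in free energy (low modes after Grimme, 1 M) above the complex of the two partners at ωB97M-V/def2-TZVP//B3LYP-D3(BJ)/def2-SVP in the gas phase.

One further question concerns the distance between the two zeros. Counted from the complex of the two partners the barrier in electronic energy at B3LYP-D3(BJ)/def2-SVP in the gas phase is 7.2 kcal/mol higher than counted from the separated molecules. Keep basis-set superposition in mind: with a double-zeta basis, partners that sit close use each other's basis functions, so the complex and the saddle point both come out a few kcal/mol too low relative to the separated molecules.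

Where does the step lead? The step shows a -56.8 kcal/mol reaction energy in electronic energy between the minima at the two ends of the path at B3LYP-D3(BJ)/def2-SVP in the gas phase. The step has a -60.9 kcal/mol reaction energy in electronic energy between the minima at the two ends of the path at ωB97M-V/def2-TZVP//B3LYP-D3(BJ)/def2-SVP in the gas phase.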